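I read the drawing: `C[C:4](=O)[C@:5]1(C)[CH:1]=[CH:7][C:6](C(=O)C(F)(F)F)=[CH:8]1>>C[C:4](=O)[C@@H:8]1[C:5](C)=[CH:1][CH:7]=[C:6]1C(=O)C(F)(F)F`. I take the left side. The ring has five atoms, all carbon. C5 is its one saturated carbon. It carries a methyl group and the acetyl group, whose carbonyl carbon is C4. On one side of C5 sits C1, a ring carbon with one hydrogen, double-bonded to C7, which also has one hydrogen. On the other side sits C8, again with one hydrogen, double-bonded to C6. C6 carries the trifluoroacetyl group. So C8 lies between the carbon that holds the acetyl group and the carbon that holds the trifluoroacetyl group.

Now the right side. C8 is the saturated ring carbon here: it holds C4 and its hydrogen. C5 keeps its methyl group and sits in a double bond to C1. C7 sits in a double bond to C6, and C6 still carries the trifluoroacetyl group.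

I compare the two sides and write down the bonds. C4-C8 forms. C4-C5 breaks. C5-C1 rises to a double bond and C6-C7 rises to a double bond. C8-C6 drops to a single bond and C7-C1 drops to a single bond. The step drawn here, read from left to right, is a [1,5]-sigmatropic shift of an acyl group around a cyclopentadiene ring.

C4 changes partner, from C5 to C8. That is the atom I want to follow. I count with one convention: barriers are counted from the minimum at the reactant end of the path; unless something else is named they are given in electronic energy, in the gas phase, at B3LYP-D3(BJ)/def2-SVP. Bond orders are Wiberg bond orders in the IAO basis.

I put my eye on C4 and its two partners, C5 and C8. 24% into the stretch of the path in which the bonds change, the electronic energy at B3LYP-D3(BJ)/def2-SVP in the gas phase stands at 13.0 kcal/mol above the minimum at the reactant end of the path; C4-C8 is 2.24 Å long (bond order 0.07), C4-C5 is 1.64 Å long (0.80).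

Where does the transition state lie? The transition state comes at 55% of the stretch of the path in which the bonds change.

How high does it stand? The calculation gives a 21.1 kcal/mol barrier in electronic energy above the minimum at the reactant end of the path at B3LYP-D3(BJ)/def2-SVP in the gas phase. Beside it stands a 24.6 kcal/mol barrier in electronic energy above the minimum at the reactant end of the path at ωB97M-V/def2-TZVP//B3LYP-D3(BJ)/def2-SVP in the gas phase.

How far have C4-C8 and C4-C5 moved at that point? The two forming and breaking bonds have made 45% of their change in bond order at the transition state, on average: by that measure (under 40% early, over 60% late) it is central; where it lies on the way, in per cent of the stretch, is another measure. The path runs in one stage.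

I go on along the path and look again at C4-C8 and C4-C5. 77% into the stretch of the path in which the bonds change, the electronic energy at B3LYP-D3(BJ)/def2-SVP in the gas phase stands at 11.8 kcal/mol above the minimum at the reactant end of the path; C4-C8 is 1.80 Å long (bond order 0.66), C4-C5 is 2.21 Å long (0.11). The point at 77% of that stretch is not the path's end: its energy stands 16.1 kcal/mol above the minimum at the product end of the path. The step as drawn has a reaction energy of -4.3 kcal/mol in electronic energy between the minima at the two ends of the path at B3LYP-D3(BJ)/def2-SVP in the gas phase.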